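The groups at the reacting atoms can be read off the reaction as drawn: `c1c[c:8]([N:9]=[N+:3]=[N-:2])[n:4]cc1C1OCCO1>>c1c[c:8]2[n:9][n:3][n:2][n:4]2cc1C1OCCO1`. C8 is a carbon of the pyridine ring and carries the azide group through N9. N4 is the ring nitrogen directly bonded to C8; it carries no substituent, and its two neighbours are C8 and a ring carbon with one hydrogen. The other ring neighbour of C8 is likewise a carbon with one hydrogen. The azide group is a chain of three nitrogens, N9, N3 and N2 in that order: N3 carries the formal positive charge, and N2, the terminal atom, carries the formal negative charge. The only other substituent of the pyridine ring is a dioxolanyl group, a saturated five-membered ring with two oxygens, attached through its acetal carbon. That group stands on the ring carbon opposite C8, and one ring carbon with its hydrogen separates it from N4. It sits directly on none of the atoms labelled in the reaction.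

As drawn, from left to right, this step is an azide-tetrazole ring closure.

Reactant and product are isomers: one molecule goes into one molecule, and no atom enters or leaves. The product, `c1c[c:8]2[n:9][n:3][n:2][n:4]2cc1C1OCCO1`, holds a new five-membered ring of one carbon and four nitrogens, and this ring shares one bond with the six-membered ring. Its members are C8, N9, N3, N2 and N4. N4-N2 is the new bond: the terminal nitrogen of the azide group closes onto the pyridine nitrogen. N4 has two bonded neighbours in the reactant and three in the product. C8-N9, a single bond as drawn in the azide, gains double-bond character. N3-N2 is a double bond as drawn in the azide group and a bond of the new ring in the product. No bond breaks in this step: the chain of three nitrogens stays whole and becomes part of the ring. The formal charges on N3 and N2 are gone in the product as drawn, which carries none. The dioxolanyl group has no bond that forms or breaks.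

A bond's progress is the share made of its change in Wiberg bond order from end to end of the path; the energies, electronic, in the gas phase, at B3LYP-D3(BJ)/def2-SVP, count from the minimum at the reactant end of the path. 20.1 kcal/mol is the barrier, +0.5 kcal/mol the reaction energy. The saddle point in numbers: N4-N2 1.99 Å (bond order 0.44). The forming bond has come 36% of its way at the saddle point; the 382 steps of its class computed alike show a median of 36%, eight of ten between 23% and 39%: this step lies inside that span. These steps split at their median reaction energy, +0.9 kcal/mol: the half with the lower reaction energies has its saddle points at a median of 25%, the other half at 38%: in this class the bonds have come less far at the saddle points of the steps with the lower reaction energies; this step is of the half with the lower reaction energies. Three classes, computed alike and ordered by their median reaction energies, each with that median and, behind it, the median of how far the bonds have come at its saddle points: a Curtius rearrangement, 165 steps: -47.7 kcal/mol, 35%; a hetero-Diels-Alder reaction of a diene with a heterodienophile, 614 steps: -15.4 kcal/mol, 43%; this step's class, 382 steps: +0.9 kcal/mol, 36%. Within 13 points of the median of this step's class: there lie eight of ten or more of its steps, and so much a next step of the class has to allow for; less far the lower that next step's reaction energy. This step's reaction energy is better taken from ωB97M-V/def2-TZVP, which on the same geometries gives -5.4 kcal/mol. In electronic energy the step is therefore downhill, not uphill. At ωB97M-V/def2-TZVP the median reaction energy for this step's class would be about -5 kcal/mol in place of +0.9 kcal/mol, so over half of the steps counted for it are downhill, not uphill. At ωB97M-V/def2-TZVP the median reaction energy for the Curtius rearrangement would be about -56 kcal/mol in place of -47.7 kcal/mol.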